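`[CH2:9]=[CH:8][CH:2]=[CH2:6].O=C[C:7](Cl)=[CH2:1]`

In the dienophile, C7 carries a chlorine atom and a formyl group, and its double-bond partner C1 bears only hydrogen. The four carbons of the diene, C9, C8, C2 and C6, also bear only hydrogen, with C9 and C6 as its methylene ends. As drawn, the step reads `[CH2:9]=[CH:8][CH:2]=[CH2:6].O=C[C:7](Cl)=[CH2:1]>>O=C[C@@:7]1(Cl)[CH2:6][CH:2]=[CH:8][CH2:9][CH2:1]1`.

As drawn, from left to right, this step is a Diels-Alder reaction.

The new bonds are C9-C1 and C6-C7, and they close a ring of six atoms. C1-C7, C9-C8 and C2-C6 each drop to a single bond, and C8-C2 rises to a double bond. The path treated here is the endo, s-cis one, with the formyl group as the reference for endo.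

From the structures alone, the aldehyde group on the double bond would be expected to bring the barrier below that of ethylene. The forecaster thought that the chlorine on C7 would add a little more activation through inductive withdrawal. For the reaction energy, the forecaster reasoned that trading two pi bonds for two sigma bonds would release a great deal of energy. It expected the quaternary ring carbon with both groups to give some of that back.

The energies that follow share one convention: unless something else is named, an energy here is an electronic energy at ωB97M-V/def2-TZVP on geometries from B3LYP-D3(BJ)/def2-SVP in the gas phase and a barrier is counted from the separated molecules. The height of the saddle point comes out as a barrier of 15.6 kcal/mol in electronic energy above the separated molecules at ωB97M-V/def2-TZVP//B3LYP-D3(BJ)/def2-SVP in the gas phase. The blind forecast of 15.0 kcal/mol for the barrier in electronic energy above the separated molecules at ωB97M-V/def2-TZVP//B3LYP-D3(BJ)/def2-SVP in the gas phase came out 0.6 kcal/mol too low, which counts as a hit.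

The bare electronic energy is where the list of kinds starts. Zero-point energy is the vibrational energy that a molecule keeps even in its lowest vibrational state. With that term included, the step has a barrier of 17.6 kcal/mol in electronic energy with zero-point energy above the separated molecules at ωB97M-V/def2-TZVP//B3LYP-D3(BJ)/def2-SVP in the gas phase. The enthalpy scale shows a barrier of 16.8 kcal/mol in enthalpy above the separated molecules at ωB97M-V/def2-TZVP//B3LYP-D3(BJ)/def2-SVP in the gas phase. Free energy brings a barrier of 30.0 kcal/mol in free energy (harmonic, 1 atm) above the separated molecules at ωB97M-V/def2-TZVP//B3LYP-D3(BJ)/def2-SVP in the gas phase. Treating the low modes after Grimme yields a barrier of 30.4 kcal/mol in free energy (low modes after Grimme, 1 atm) above the separated molecules at ωB97M-V/def2-TZVP//B3LYP-D3(BJ)/def2-SVP in the gas phase. A change of standard state then gives a barrier of 28.5 kcal/mol in free energy (low modes after Grimme, 1 M) above the separated molecules at ωB97M-V/def2-TZVP//B3LYP-D3(BJ)/def2-SVP in the gas phase. In the harmonic treatment, the same change of standard state leaves a barrier of 28.1 kcal/mol in free energy (harmonic, 1 M) above the separated molecules at ωB97M-V/def2-TZVP//B3LYP-D3(BJ)/def2-SVP in the gas phase.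

All of these count from the separated molecules. The two partners also form a complex at the reactant end of the path, and this minimum is a starting point of its own. Counted from there, the step shows a barrier of 17.1 kcal/mol in electronic energy above the complex of the two partners at ωB97M-V/def2-TZVP//B3LYP-D3(BJ)/def2-SVP in the gas phase. The free-energy count from the same minimum gives a barrier of 20.2 kcal/mol in free energy (low modes after Grimme, 1 M) above the complex of the two partners at ωB97M-V/def2-TZVP//B3LYP-D3(BJ)/def2-SVP in the gas phase.

What remains is where the step leads. The step has a -48.7 kcal/mol reaction energy in electronic energy between the separate, relaxed molecules of the two sides at ωB97M-V/def2-TZVP//B3LYP-D3(BJ)/def2-SVP in the gas phase. The blind forecast of -40.0 kcal/mol for the reaction energy in electronic energy between the separate, relaxed molecules of the two sides at ωB97M-V/def2-TZVP//B3LYP-D3(BJ)/def2-SVP in the gas phase came out 8.7 kcal/mol too high. The path has a -47.1 kcal/mol reaction energy in electronic energy between the minima at the two ends of the path at ωB97M-V/def2-TZVP//B3LYP-D3(BJ)/def2-SVP in the gas phase. The same path has a -44.6 kcal/mol reaction energy in electronic energy between the minima at the two ends of the path at B3LYP-D3(BJ)/def2-SVP in the gas phase.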